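`C[N-:8][N+:3]#[C:9]C(F)(F)F.C1CC1[C:4]#[CH:2]`

Start with the bonds, as you always do. Two bonds form in this step: C9-C4 is a new bond, and N8-C2 is a new bond as well. Who brings which atoms? The chain N8, N3, C9 belongs to `C[N-:8][N+:3]#[C:9]C(F)(F)F`, where N8 carries a methyl group and the formal negative charge, N3 the formal positive charge, and C9 the trifluoromethyl group. The atoms C4 and C2 are the two carbons of the triple bond in `C1CC1[C:4]#[CH:2]`; C4 bears the cyclopropyl ring and C2 a hydrogen. Join the ends of the chain to these carbons and you obtain `C[n:8]1[n:3][c:9](C(F)(F)F)[c:4](C2CC2)[cH:2]1`, in which the trifluoromethyl group on C9 and the cyclopropyl ring on C4 are neighbours. And the shape at the saddle point? There the reacting atoms form a ring of five atoms.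

Now you need an energy, and an energy needs a convention. For what comes next, the level is B3LYP-D3(BJ)/def2-SVP in the gas phase and the energies are given in electronic energy, unless something else is named; a barrier is counted from the complex of the two partners. How high is the climb at the level where the structures were optimised? The calculation gives a barrier in electronic energy above the complex of the two partners at B3LYP-D3(BJ)/def2-SVP in the gas phase that comes to 10.2 kcal/mol. What lies at the end of the path? The same treatment finds a -109.2 kcal/mol reaction energy in electronic energy between the minima at the two ends of the path at B3LYP-D3(BJ)/def2-SVP in the gas phase.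

What do single points on these structures say about the climb? Take them by name, one after another. The single points yield a barrier in electronic energy above the complex of the two partners at M06-2X/6-311+G(d,p)//B3LYP-D3(BJ)/def2-SVP in the gas phase that comes to 12.8 kcal/mol. As for the shift, going from B3LYP-D3(BJ)/def2-SVP to M06-2X/6-311+G(d,p)//B3LYP-D3(BJ)/def2-SVP, in electronic energy in the gas phase, raises the barrier, counted from the complex of the two partners, by 2.6 kcal/mol. Keep the name and change the basis set, and you get a barrier in electronic energy above the complex of the two partners at M06-2X/def2-TZVP//B3LYP-D3(BJ)/def2-SVP in the gas phase that comes to 14.1 kcal/mol. Here going from B3LYP-D3(BJ)/def2-SVP to M06-2X/def2-TZVP//B3LYP-D3(BJ)/def2-SVP, in electronic energy in the gas phase, raises the barrier, counted from the complex of the two partners, by 3.9 kcal/mol. The next name on your list leads to a barrier in electronic energy above the complex of the two partners at PBE0-D3(BJ)/def2-TZVP//B3LYP-D3(BJ)/def2-SVP in the gas phase that comes to 10.5 kcal/mol. For this one, going from B3LYP-D3(BJ)/def2-SVP to PBE0-D3(BJ)/def2-TZVP//B3LYP-D3(BJ)/def2-SVP, in electronic energy in the gas phase, moves the barrier, counted from the complex of the two partners, by 0.2 kcal/mol, which counts as about the same. One name remains, and it returns a barrier in electronic energy above the complex of the two partners at ωB97X-D/def2-TZVP//B3LYP-D3(BJ)/def2-SVP in the gas phase that comes to 13.7 kcal/mol. Going from B3LYP-D3(BJ)/def2-SVP to ωB97X-D/def2-TZVP//B3LYP-D3(BJ)/def2-SVP, in electronic energy in the gas phase, raises the barrier, counted from the complex of the two partners, by 3.5 kcal/mol.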